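Question: how high is the barrier for the loss of formamide from `C[N:3]([CH3:4])[NH:6][C:8](N)=O`, and how does that number move when the level of theory changes?

The bonds change in a ring of five atoms at the saddle point, made up of H4, C4, N3, N6 and C8. The labelled reactant is `C[N:3]([NH:6][C:8](N)=O)[CH3:4]`. In it N3 carries two methyl groups, one of which holds C4 and H4. N3 is joined to N6, and N6 is joined to the carbonyl carbon C8, which also bears an amino group. Reading round the ring, H4 passes from the methyl carbon to the carbonyl carbon: C4-H4 breaks and C8-H4 forms. In the same step N6-C8 breaks, so the molecule falls into two fragments. One is `N[CH:8]=O`, in which C8 now holds the former H4. The other is `[H]/[N:6]=[N+:3](\C)[CH2-:4]`, drawn with a double bond between N3 and N6, a positive formal charge on N3 and a negative formal charge on C4. N3-N6 thus rises to a double bond as drawn.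

Two single bonds are given up, one new single bond is made, and the fragment that keeps N3 is drawn with separated formal charges. What does such a step cost, and what do the products lie at against the reactant? To give energies a convention is needed: the level is B3LYP-D3(BJ)/def2-SVP in the gas phase and the energies are given in electronic energy, unless something else is named; a barrier is counted from the minimum at the reactant end of the path.

For the climb to the saddle point the calculation gives a 72.1 kcal/mol barrier in electronic energy above the minimum at the reactant end of the path at B3LYP-D3(BJ)/def2-SVP in the gas phase. For the whole step it gives a reaction energy of 41.7 kcal/mol in electronic energy between the minima at the two ends of the path at B3LYP-D3(BJ)/def2-SVP in the gas phase.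

What is left of these numbers when the same functional is used with its dispersion term taken away? The calculation then gives a 72.3 kcal/mol barrier in electronic energy above the minimum at the reactant end of the path at B3LYP/def2-SVP//B3LYP-D3(BJ)/def2-SVP in the gas phase. Against the geometry's own level, going from B3LYP-D3(BJ)/def2-SVP to B3LYP/def2-SVP//B3LYP-D3(BJ)/def2-SVP, in electronic energy in the gas phase, moves the barrier, counted from the minimum at the reactant end of the path, by 0.2 kcal/mol, which counts as about the same. For the whole step it gives a reaction energy of 40.5 kcal/mol in electronic energy between the minima at the two ends of the path at B3LYP/def2-SVP//B3LYP-D3(BJ)/def2-SVP in the gas phase.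

What does the other functional, with its own basis set, give? The calculation yields a 77.1 kcal/mol barrier in electronic energy above the minimum at the reactant end of the path at M06-2X/def2-TZVP//B3LYP-D3(BJ)/def2-SVP in the gas phase. For the whole step it gives a reaction energy of 41.5 kcal/mol in electronic energy between the minima at the two ends of the path at M06-2X/def2-TZVP//B3LYP-D3(BJ)/def2-SVP in the gas phase. As for the shift of the barrier, going from B3LYP-D3(BJ)/def2-SVP to M06-2X/def2-TZVP//B3LYP-D3(BJ)/def2-SVP, in electronic energy in the gas phase, raises the barrier, counted from the minimum at the reactant end of the path, by 5.0 kcal/mol.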